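A: Start from the drawn structure, `C[CH2:3][CH2:9][C:7](=O)CC`. The carbonyl carbon C7 carries its oxygen, an ethyl group and the methylene C9. C9 is joined to C3, and C3 carries a methyl group and the hydrogen H3.

B: And the products are `C=CC` and `CCC=O`. Which bonds have to go?

A: C9-C7 breaks and C3-H3 breaks. C7-H3 forms. C9-C3 rises to a double bond, which gives the alkene. C7 keeps its oxygen and its ethyl group and ends as the aldehyde carbon.

B: So the reacting atoms are C7, C9, C3 and H3. That is a ring of four atoms at the transition state. What would somebody say who had only the structures?

A: The forecaster reasoned that a hydrogen handed across a breaking carbon-carbon bond in so tight a ring should cost a great deal. It thought that the carbonyl group would give no real help, since the hydrogen goes to carbon and not to oxygen. The forecaster judged the reaction to run against the energy, so the transition state should lie late.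

B: And the sequence?

A: The forecaster pictured C9-C7 stretching first with H3 still on C3, and it expected the hydrogen transfer to complete only afterwards. The path would then run in two stages through its single transition state.

B: Then let us walk the path. Conventions first, please.

A: On energies, barriers are counted from the minimum at the reactant end of the path; unless something else is named they are given in electronic energy, in the gas phase, at B3LYP-D3(BJ)/def2-SVP. On bonds, by bond order is meant the Wiberg bond order in the IAO basis.

B: Where do H3 and the two carbons it sits between stand at the start of the stretch?

A: In the calculation, at 3% of the stretch of the path in which the bonds change the electronic energy at B3LYP-D3(BJ)/def2-SVP in the gas phase is 27.1 kcal/mol above the minimum at the reactant end of the path, with C7-H3 at 1.83 Å (bond order 0.05), C3-H3 at 1.12 Å (0.88), C9-C7 at 1.57 Å (0.93).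

B: Next I want to know where the saddle point lies on that stretch.

A: The transition state lies at 41% of the stretch of the path in which the bonds change. There, at the transition state, C7-H3 is further along than C9-C7.

B: How high is it?

A: The top of the path stands as a 74.9 kcal/mol barrier in electronic energy above the minimum at the reactant end of the path at B3LYP-D3(BJ)/def2-SVP in the gas phase. A single point on the same geometry gives a 77.3 kcal/mol barrier in electronic energy above the minimum at the reactant end of the path at ωB97M-V/def2-TZVP//B3LYP-D3(BJ)/def2-SVP in the gas phase.

B: Against the number proposed from the structures alone?

A: For the height, the blind forecast of 78.0 kcal/mol for the barrier in electronic energy above the minimum at the reactant end of the path at B3LYP-D3(BJ)/def2-SVP in the gas phase came out 3.1 kcal/mol too high.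

B: Now the position.

A: The blind forecast that the transition state would be late holds: judged by how far the bond changes have come, the transition state is late.

B: Go past the top. What I would look at there is the carbon-carbon bond and whether H3 still has any tie to C3.

A: On the product side, at 74% of the stretch of the path in which the bonds change the electronic energy at B3LYP-D3(BJ)/def2-SVP in the gas phase is 58.6 kcal/mol above the minimum at the reactant end of the path, with C7-H3 at 1.13 Å (bond order 0.86), C3-H3 at 2.05 Å (0.01), C9-C7 at 2.02 Å (0.28).

B: Can the two events be placed on one scale?

A: They can: C7-H3 is half changed at 32% of the stretch of the path in which the bonds change, and C9-C7 is half changed at 56% of that stretch.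

B: That leaves the order of those two bonds to be called.

A: As to which moves when, the blind forecast that C9-C7 would change before C7-H3 along the path does not hold: along the path C7-H3 changes before C9-C7.

B: And the number of stages?

A: On the shape of the path, the forecast that the path would run in two stages does not hold: along the path the bonds change in one stage.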